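Start with the alkyne, `Fc1c(F)c(F)c([C:2]#[CH:5])c(F)c1F`, and you will see that its two carbons, C2 and C5, are the reacting atoms. C2 carries the pentafluorophenyl group, whose ring has a fluorine on each of the two carbons next to the one joined to C2. And C5? It carries a hydrogen. Now take the partner, `[N-:4]=[N+:8]=[O:6]`, a chain of three atoms. O6 stands at one end, N4 at the other and N8 in the middle. As drawn, N8 bears a formal positive charge, N4 bears a formal negative charge, and O6 is doubly bonded to N8.

Written out in full, the step is `[N-:4]=[N+:8]=[O:6].Fc1c(F)c(F)c([C:2]#[CH:5])c(F)c1F>>Fc1c(F)c(F)c(-[c:2]2[o:6][n:8][n:4][cH:5]2)c(F)c1F`. As drawn, from left to right, this step is a 1,3-dipolar cycloaddition of nitrous oxide to an alkyne.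

What must change? O6-C2 forms and N4-C5 forms, and the product carries a ring of five atoms: C2, O6, N8, N4 and C5. The pentafluorophenyl group stays on C2, and the hydrogen stays on C5.

You now have three questions. How high is the barrier to this step? Is that one number or several for one and the same saddle point? And where does the step end?

You have to say what you are counting, so we start from the setting, unless another is named: electronic energy, ωB97M-V/def2-TZVP//B3LYP-D3(BJ)/def2-SVP, the gas phase, with a barrier measured from the separated molecules. For this saddle point the calculation finds a barrier that comes to 29.4 kcal/mol above the separated molecules, in electronic energy at ωB97M-V/def2-TZVP//B3LYP-D3(BJ)/def2-SVP in the gas phase.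

Now keep the geometries and change only the level of theory. What do you get? On the geometries optimised at B3LYP-D3(BJ)/def2-SVP, the saddle point's and those of the minima on both sides, the barrier in electronic energy above the separated molecules in the gas phase comes to 23.6 kcal/mol at B3LYP-D3(BJ)/def2-SVP, 25.7 kcal/mol at B3LYP/6-31G(d), 28.0 kcal/mol at M06-2X/6-31G(d), 32.7 kcal/mol at M06-2X/def2-TZVP and 29.4 kcal/mol at ωB97M-V/def2-TZVP. Every one of those is a barrier of the same saddle point.

How far does each stand from the level that made the geometries? Take them in turn. For the first, in electronic energy in the gas phase, the change from B3LYP-D3(BJ)/def2-SVP to B3LYP/6-31G(d)//B3LYP-D3(BJ)/def2-SVP raises the barrier, counted from the separated molecules, by 2.1 kcal/mol. For the second, in electronic energy in the gas phase, the change from B3LYP-D3(BJ)/def2-SVP to M06-2X/6-31G(d)//B3LYP-D3(BJ)/def2-SVP raises the barrier, counted from the separated molecules, by 4.4 kcal/mol. For the third, in electronic energy in the gas phase, the change from B3LYP-D3(BJ)/def2-SVP to M06-2X/def2-TZVP//B3LYP-D3(BJ)/def2-SVP raises the barrier, counted from the separated molecules, by 9.1 kcal/mol.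

Finally, where does the step lead? Leave the saddle point and go on to the product with its new ring. The path shows a reaction energy that comes to -38.7 kcal/mol between the minima at the two ends of the path, in electronic energy at B3LYP-D3(BJ)/def2-SVP in the gas phase. The step ends with a reaction energy that comes to -40.2 kcal/mol between the minima at the two ends of the path, in electronic energy at ωB97M-V/def2-TZVP//B3LYP-D3(BJ)/def2-SVP in the gas phase.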